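The methyl member: `CC1(C)C[C@H:7]2[N:2]=[N:4][C@@H:8]1[CH:1]=[N:6]2>>CC1(C)C[CH:7]=[N:6][CH:1]=[CH:8]1.[N:4]#[N:2]`. The formyl member: `C[C@]1(C=O)C[C@H:7]2[N:2]=[N:4][C@@H:8]1[CH:1]=[N:6]2>>C[C@]1(C=O)C[CH:7]=[N:6][CH:1]=[CH:8]1.[N:4]#[N:2]`.

One class holds both reactions shown: taken from left to right as drawn, either one is a retro-Diels-Alder loss of dinitrogen from the bridged adduct of an azine and an alkene or allene.

Same bridged skeleton on the left-hand side of both: bridgehead carbons C7 and C8, joined by three two-atom bridges. One bridge is N2 and N4, one is C1 and N6, and one is a methylene on C7 bonded to a quaternary carbon on C8. The right-hand side of each member has two molecules, dinitrogen and a monocyclic imine-type ring. That ring has six atoms. It keeps C7, N6, C1 and C8, plus the methylene and the quaternary carbon.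

Bond changes, once for both: C8-N4 breaks and N2-C7 breaks, so N2 and N4 have no bond to carbon on the right. N4-N2 rises to a triple bond. C7-N6 rises to a double bond, C8-C1 rises to a double bond, and N6-C1 drops to a single bond. No new pair of atoms gets bonded.

The one changed group is on the quaternary carbon: the methyl member has two methyl groups there, the formyl member one methyl group and one formyl group. So the formyl group sits on the carbon next to C8, on both sides of the reaction. Between that carbon and C7 stands the methylene.

The four numbers rest on the structures optimised in the gas phase; two reaction energies within 1.0 kcal/mol of each other are too close to call; otherwise the more negative one is named as the lower; either member's reaction energy is a difference between the separate, relaxed molecules of the two sides: right-hand side less left-hand side; the level B3LYP-D3(BJ)/def2-SVP and electronic energy are common to the four reaction energies.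

The methyl member's reaction energy in the gas phase amounts to -30.6 kcal/mol, the formyl member's to -31.7 kcal/mol: the formyl member is lower in reaction energy by 1.1 kcal/mol.

For the reaction energy in a conductor-like polarizable continuum model of acetonitrile the calculation returns -27.9 kcal/mol for the methyl member and -28.9 kcal/mol for the formyl member; the two differ by 1.0 kcal/mol: too close to call.

Run the formyl member's reaction forwards and the methyl member's backwards, on paper: the energy of that exchange is the formyl member's reaction energy less the methyl member's.

As the medium changes, the methyl member's reaction energy shifts by +2.7 kcal/mol, the formyl member's by +2.8 kcal/mol; with its sign, the difference is -1.1 kcal/mol before and -1.0 kcal/mol after the change, 0.1 kcal/mol apart.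

The count for this class covers 416 pairs built from 385 reactions: the median sizes are 2.4 kcal/mol for the shift of a reaction energy and 0.3 kcal/mol for the change of a difference; in eight pairs out of ten the change stays at 0.7 kcal/mol or less; ranking is possible in the gas phase for 191 pairs: in the conductor-like model of acetonitrile the ranking comes out the same in 157, opposite in none, too close to call in 34; this pair was itself counted for the class.

Looking ahead to the next pair of this class, take the difference as it stands in the gas phase and use that value in the conductor-like model of acetonitrile: eight pairs out of ten stay within 0.7 kcal/mol; the ranking is kept in 157 of 191 ranked pairs; for a single reaction energy the median shift is 2.4 kcal/mol: at least twice a difference's 0.3 kcal/mol; what is measured is the change of medium, not the error of the continuum model.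

The rule, applied to this pair, misses by 0.1 kcal/mol, within the 0.7 kcal/mol allowed; and a ranking is possible in the gas phase (the formyl member lower) but not in the conductor-like model of acetonitrile.

How often such an estimate holds was counted on some computed cases of the class; for further cases it may hold less often.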